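How far does the barrier for losing dinitrogen from this bicyclic compound differ from one level of theory to the next?

Let us start with the drawing, `C[C@@:8]12[N:2]=[CH:7][C@@H:9]([N:6]=[N:1]1)[C@H](C(F)(F)F)[C@H]2[N+](=O)[O-]`. C8 is a bridgehead carbon: it carries a methyl group, it is bonded to both N1 and N2, and its carbon neighbour in the ring carries the nitro group. C9 is the other bridgehead: it carries a hydrogen, it is bonded to N6 and C7, and its carbon neighbour carries the trifluoromethyl group. Three bridges join these two carbons. One is the pair of carbons with those two groups, one is N1-N6, drawn as a double bond, and one is C7-N2, also drawn as a double bond.

In the step, C8-N1 breaks and N6-C9 breaks, and the two nitrogens N1 and N6 leave as `N#N`. C8-N2 rises to a double bond, C9-C7 rises to a double bond, and C7-N2 drops to a single bond. What remains is the six-membered ring of `CC1=NC=C[C@H](C(F)(F)F)[C@H]1[N+](=O)[O-]`.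

The saddle point and the minima on both sides were optimised at B3LYP-D3(BJ)/def2-SVP in the gas phase, and every other level here is a single point on those geometries. What follows is electronic energy at B3LYP-D3(BJ)/def2-SVP in the gas phase wherever nothing else is named, with each barrier counted from the reactant at its lowest located minimum. How high is the barrier at the level of the optimisation? What do the other levels give on the same structures?

For the loss of dinitrogen from the bicycle, the calculation gives a 6.0 kcal/mol barrier in electronic energy above the reactant at its lowest located minimum at B3LYP-D3(BJ)/def2-SVP in the gas phase. A first single point on those structures yields a 5.7 kcal/mol barrier in electronic energy above the reactant at its lowest located minimum at B3LYP/def2-SVP//B3LYP-D3(BJ)/def2-SVP in the gas phase. A second single point yields a 9.2 kcal/mol barrier in electronic energy above the reactant at its lowest located minimum at PBE0-D3(BJ)/def2-SVP//B3LYP-D3(BJ)/def2-SVP in the gas phase.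

Now the whole step, from the bicycle to the ring and free dinitrogen. Here the optimised structures have a reaction energy in electronic energy between the separate, relaxed molecules of the two sides at B3LYP-D3(BJ)/def2-SVP in the gas phase that comes to -34.1 kcal/mol. The first single point brings a reaction energy in electronic energy between the separate, relaxed molecules of the two sides at B3LYP/def2-SVP//B3LYP-D3(BJ)/def2-SVP in the gas phase that comes to -39.8 kcal/mol. The second brings a reaction energy in electronic energy between the separate, relaxed molecules of the two sides at PBE0-D3(BJ)/def2-SVP//B3LYP-D3(BJ)/def2-SVP in the gas phase that comes to -26.1 kcal/mol.

How large are the differences in the barrier, then, measured against the level of the geometry? Take the dispersion term on its own. At B3LYP-D3(BJ)/def2-SVP, in electronic energy, the D3(BJ) dispersion term moves the barrier, counted from the reactant at its lowest located minimum, by 0.3 kcal/mol, which counts as about the same. Then take the other functional, with the same basis set. Going from B3LYP-D3(BJ)/def2-SVP to PBE0-D3(BJ)/def2-SVP//B3LYP-D3(BJ)/def2-SVP, in electronic energy in the gas phase, raises the barrier, counted from the reactant at its lowest located minimum, by 3.2 kcal/mol.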